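Student: When someone quotes the barrier of this cycloaddition, which number do they mean?

Tutor: Begin with the drawn structures. The ring `N#C[C:6]1=[CH:3][CH:5]=[CH:1]C1` has five members, and its diene carbons run C6, C3, C5, C1. C6 bears the cyano group, while C1 bears only a hydrogen; both adjoin the ring methylene. In `C[N:2]=[O:8]` a methyl group sits on N2, which is doubly bonded to O8. C6-N2 forms and C1-O8 forms, giving `C[N:2]1[O:8][C@@H:1]2[CH:5]=[CH:3][C@@:6]1(C#N)C2`. C6-C3 drops to a single bond, C5-C1 drops to a single bond, N2-O8 drops to a single bond, and C3-C5 rises to a double bond. At the saddle point the reacting atoms make a ring of six atoms, in the exo shape.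

The forecaster reasoned that a nitroso partner is strongly electrophilic and that the cyclic diene is already locked in its reactive shape. The addition should therefore be quick, and the cyano group was expected to make it somewhat harder. For the reaction energy, the forecaster argued that two new sigma bonds replace two pi components, one of them weak. It reasoned that lost conjugation with the cyano group and the bicyclic frame would take something back.

A convention comes before any energy: barriers are counted from the separated molecules; unless something else is named they are given in electronic energy, in the gas phase, at ωB97M-V/def2-TZVP//B3LYP-D3(BJ)/def2-SVP. On that footing the saddle point stands for a 23.1 kcal/mol barrier in electronic energy above the separated molecules at ωB97M-V/def2-TZVP//B3LYP-D3(BJ)/def2-SVP in the gas phase. The blind forecast of 12.0 kcal/mol for the barrier in electronic energy above the separated molecules at ωB97M-V/def2-TZVP//B3LYP-D3(BJ)/def2-SVP in the gas phase was 11.1 kcal/mol too low. The product side is described by a reaction energy in electronic energy between the separate, relaxed molecules of the two sides at ωB97M-V/def2-TZVP//B3LYP-D3(BJ)/def2-SVP in the gas phase that comes to -11.8 kcal/mol. On the energy of reaction, the blind forecast of -22.0 kcal/mol for the reaction energy in electronic energy between the separate, relaxed molecules of the two sides at ωB97M-V/def2-TZVP//B3LYP-D3(BJ)/def2-SVP in the gas phase was 10.2 kcal/mol too low.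

Now change the kind of energy. With vibrational zero-point terms included, the same saddle point means a 25.3 kcal/mol barrier in electronic energy with zero-point energy above the separated molecules at ωB97M-V/def2-TZVP//B3LYP-D3(BJ)/def2-SVP in the gas phase. As enthalpy it is a 24.2 kcal/mol barrier in enthalpy above the separated molecules at ωB97M-V/def2-TZVP//B3LYP-D3(BJ)/def2-SVP in the gas phase. The next kind yields a 38.4 kcal/mol barrier in free energy (harmonic, 1 atm) above the separated molecules at ωB97M-V/def2-TZVP//B3LYP-D3(BJ)/def2-SVP in the gas phase. Grimme's treatment lets each vibration's entropy lie between that of a harmonic oscillator and that of a free rotor, closer to the rotor the softer the vibration, while zero-point energy and enthalpy stay harmonic. Treated that way, one obtains a 38.5 kcal/mol barrier in free energy (low modes after Grimme, 1 atm) above the separated molecules at ωB97M-V/def2-TZVP//B3LYP-D3(BJ)/def2-SVP in the gas phase. Changing the standard state of the harmonic value leaves a 36.5 kcal/mol barrier in free energy (harmonic, 1 M) above the separated molecules at ωB97M-V/def2-TZVP//B3LYP-D3(BJ)/def2-SVP in the gas phase.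

Finally, the starting point of the count. Taking the other zero, the calculation finds a 27.4 kcal/mol barrier in electronic energy above the complex of the two partners at ωB97M-V/def2-TZVP//B3LYP-D3(BJ)/def2-SVP in the gas phase.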